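`COc1ccc([N+:9](=[CH2:2])[CH-:3]/[CH:1]=[CH:10]\[CH3:6])cc1`

The bond to make is H6-C2 and the bond to break is H6-C6, in this reaction: `COc1ccc([N+:9](=[CH2:2])[CH-:3]/[CH:1]=[CH:10]\[CH3:6])cc1>>COc1ccc([N:9]([CH3:2])/[CH:3]=[CH:1]\[CH:10]=[CH2:6])cc1`.

The step drawn here, read from left to right, is a [1,6] shift of hydrogen from a methyl group, cis to the dipole on the far carbon of the vinyl group, to the methylene end of a vinyl azomethine ylide, giving an N-methyl-1-aminodiene.

The molecule on the left carries two formal charges that cancel: plus on N9, minus on C3. N9 has three partners: a para-methoxyphenyl ring, C2 through a double bond and C3 through a single bond. C2 is a methylene carbon with two hydrogens. C3 bears one hydrogen and is joined by a single bond to C1, and C1 is double-bonded to C10. C10 carries C6, the methyl carbon, whose three hydrogens include H6.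

The molecule on the right has no formal charges. N9 has single bonds to the aryl ring, to C2 and to C3. C2 is now a methyl carbon, with the former H6 as its third hydrogen, and C6 is a terminal methylene carbon with two hydrogens.

H6 passes from C6 to C2. C6-C10 rises to a double bond. C10-C1 drops to a single bond. C1-C3 rises to a double bond, with N9 on C3 and C10 on C1 drawn cis across it. N9-C2 drops to a single bond.

Each reaction energy is taken between the reactant and the product, each at its lowest located minimum; electronic energies in the gas phase are used throughout; the two levels differ in how the energy is computed, not in the structures: the geometries are those of B3LYP-D3(BJ)/def2-SVP.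

The reaction energy of this step is -25.7 kcal/mol at M06-2X/def2-TZVP, -27.0 kcal/mol at ωB97M-V/def2-TZVP; that is a shift of -1.3 kcal/mol.

In this class, with 127 steps counted, the median shift is -1.7 kcal/mol, with eight of ten between -2.6 kcal/mol and -1.0 kcal/mol; among those counted, this step lies inside that span.

With a further step of this class in hand, take 1.7 kcal/mol off its reaction energy at M06-2X/def2-TZVP to estimate the one at ωB97M-V/def2-TZVP, give or take 0.9 kcal/mol (how far that span reaches from its median); the margin tells how well the one level can stand in for the other in this class, not how accurate either is; a margin of more than half the median (0.9 kcal/mol on 1.7 kcal/mol) leaves the sign of the shift settled in eight cases of ten and its size open between -2.6 kcal/mol and -1.0 kcal/mol: what carries over is which way, not how far.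

Worked on this step, -25.7 kcal/mol less 1.7 kcal/mol makes -27.4 kcal/mol, where ωB97M-V/def2-TZVP gives -27.0 kcal/mol, 0.4 kcal/mol away, inside the margin; without the median shift the two values lie 1.3 kcal/mol apart.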